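`C[C:12]1=[CH:7][CH2:6][CH2:10][CH:5]=[C:9]1c1ccoc1.[CH2:11]=[CH2:2]`

Two neighbouring methylene groups, C6 bearing H6 and C10 bearing H10, stand next to the vinylic carbons C7 and C5 in the reaction `C[C:12]1=[CH:7][CH2:6][CH2:10][CH:5]=[C:9]1c1ccoc1.[CH2:11]=[CH2:2]>>C[c:12]1[cH:7][cH:6][cH:10][cH:5][c:9]1-c1ccoc1.[CH3:11][CH3:2]`. As drawn, from left to right, this step is a transfer of two hydrogens from a dihydroarene to an alkene, drawn as one step. The ring of the dihydroarene has six members: C6 is bonded to C7 and C10 to C5, while C7 is doubly bonded to C12 and C5 to C9. A single bond joins C12 to C9. Neither of these two carbons bears hydrogen: C12 carries a methyl group, and C9 carries a furan ring, attached through a ring carbon that has no bond to oxygen. C7 and C5 each carry one hydrogen. The other molecule is ethene, whose carbons C11 and C2 bear two hydrogens each and no substituent. The bonds H6-C6 and C10-H10 break, and the new bonds H6-C11 and H10-C2 form. C11-C2 drops to a single bond, giving ethane. C6-C10, C6-C7, C10-C5 and C9-C12 gain double-bond character in the new benzene ring, where C6 and C10 each bear one hydrogen. In the steps of this class two molecules meet at the saddle point; either barrier is a height above the separated molecules; energies, harmonic frequencies and geometries are from B3LYP-D3(BJ)/def2-SVP, gas phase. Vibrations keep half a quantum each even at absolute zero: the zero-point energy; its change on the way to the saddle point goes into the barrier. This step's correction, -2.2 kcal/mol, is the barrier with zero-point energy, 21.7 kcal/mol, less the electronic barrier, 23.9 kcal/mol. Counted over 50 of the class's steps, the correction has a median of -3.1 kcal/mol; the middle four fifths reach from -3.6 kcal/mol to -2.4 kcal/mol; the step told here lies over that range. Expect a further step's barrier with zero-point energy to be its electronic barrier less 3.1 kcal/mol, with a margin of 0.7 kcal/mol, as in at least four of five counted steps of the class. Here: 23.9 kcal/mol less 3.1 kcal/mol leaves 20.8 kcal/mol, against 21.7 kcal/mol computed: 0.9 kcal/mol apart, outside the margin. With the geometries unchanged, a better level, ωB97M-V/def2-TZVP, gives this step an electronic barrier of 35.6 kcal/mol.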